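`C[C:6]#[CH:7].c1coc([S:1][OH:3])c1`

I start with the left side of the drawing. Sulfur S1 carries the furan ring through a ring carbon, and on its other side sits O3, which holds H3. The alkyne carries a methyl group on C6 and a hydrogen on C7. The whole step reads `C[C:6]#[CH:7].c1coc([S:1][OH:3])c1>>C[C:6](=[CH2:7])[S@:1](c1ccco1)=[O:3]`.

The step drawn here, read from left to right, is a syn addition of a sulfenic acid to an alkyne over five centres, giving the vinyl sulfoxide.

I count the changes. C7-H3 forms, C6-S1 forms, and O3-H3 breaks. On the right, S1-O3 is drawn as a double bond, and C7-C6 is drawn double in place of triple. C6 now holds the methyl group and S1, and C7 is a methylene end carrying the former H3.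

How high is the saddle point between these two sides? One saddle point can carry several numbers, all correct. Which energy do I quote, and where do I put the zero? What becomes of the number as I pass from one kind of energy to the next?

I fix the convention now. Here the level is ωB97M-V/def2-TZVP//B3LYP-D3(BJ)/def2-SVP in the gas phase, energies are told in electronic energy and a barrier is measured from the separated molecules, save where something else is named.

I begin with the bare electronic energy. The calculation finds a 17.7 kcal/mol barrier above the separated molecules, in electronic energy at ωB97M-V/def2-TZVP//B3LYP-D3(BJ)/def2-SVP in the gas phase.

Vibrations come next, and I take the zero-point energy alone. The climb then comes out as a 16.0 kcal/mol barrier above the separated molecules, in electronic energy with zero-point energy at ωB97M-V/def2-TZVP//B3LYP-D3(BJ)/def2-SVP in the gas phase.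

Now enthalpy. I write down a 15.4 kcal/mol barrier above the separated molecules, in enthalpy at ωB97M-V/def2-TZVP//B3LYP-D3(BJ)/def2-SVP in the gas phase.

Free energy is the next kind. The free energy of activation is the difference in free energy between the saddle point and the starting molecules at a chosen temperature and standard state, the quantity that enters a rate expression. With harmonic modes, I get a 27.3 kcal/mol barrier above the separated molecules, in free energy (harmonic, 1 atm) at ωB97M-V/def2-TZVP//B3LYP-D3(BJ)/def2-SVP in the gas phase.

The treatment of the low modes is the next choice. I switch to the Grimme treatment and note a 27.8 kcal/mol barrier above the separated molecules, in free energy (low modes after Grimme, 1 atm) at ωB97M-V/def2-TZVP//B3LYP-D3(BJ)/def2-SVP in the gas phase.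

That leaves the standard state. I go back to harmonic modes and arrive at a 25.4 kcal/mol barrier above the separated molecules, in free energy (harmonic, 1 M) at ωB97M-V/def2-TZVP//B3LYP-D3(BJ)/def2-SVP in the gas phase. With the Grimme treatment, the same standard state brings a 25.9 kcal/mol barrier above the separated molecules, in free energy (low modes after Grimme, 1 M) at ωB97M-V/def2-TZVP//B3LYP-D3(BJ)/def2-SVP in the gas phase.

Where does the step lead?

The step has a -11.1 kcal/mol reaction energy between the minima at the two ends of the path, in electronic energy at B3LYP-D3(BJ)/def2-SVP in the gas phase.

The step shows a -17.5 kcal/mol reaction energy between the minima at the two ends of the path, in electronic energy at ωB97M-V/def2-TZVP//B3LYP-D3(BJ)/def2-SVP in the gas phase.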